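The forecaster could see the two drawn molecules, the list of bonds that change, and the method to be used. It could not see any energy, any length or any bond order from the calculation. The step itself is `C[NH:4][N:2](N)[CH3:1].[H]/[N:9]=[N:3]/[H]>>C[NH:4][NH:3][NH2:9].N[N:2]=[CH2:1]`.

What do the structures say by themselves? Partner A is `C[NH:4][N:2]([CH3:1])N`, which bears C1, N2, N4 and H1, and partner B is `[H]/[N:9]=[N:3]/[H]`, which bears N3 and N9. H1 leaves C1 and goes to N9. N4 leaves N2 and attaches to N3. C1-N2 rises to a double bond, and N3-N9 drops to a single bond. The reacting atoms C1, H1, N9, N3, N4 and N2 close a ring of six atoms at the transition state.

How high did the forecaster think the barrier would be? The forecaster reasoned that the bond from N4 to N2 should be weak, since it joins two nitrogen atoms that each bear a lone pair. It reasoned that H1 should come off readily, because the lone pair on the neighbouring N2 could build the new pi bond as the hydrogen departs. The forecaster pictured the diazene as a reactive taker of both the hydrogen and the amino fragment. It expected four bonds changing in one ring to cost something, with the migration of N4 having to be advanced for the hydrogen to leave.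

Where did it put the hydrogen? The forecaster expected H1 to lie roughly midway between C1 and N9, and it thought the hydrogen would stay slightly closer to the carbon.

And the look of the saddle point? The forecaster assumed that the two sides would lie close in energy and that the bonds would change synchronously, so it expected a central transition state.

Now the geometry of the optimised saddle point. The hydrogen in flight has an H1-C1 distance of 1.32 Å at the transition state, against an H1-C1 distance of 1.10 Å at the reactant end of the path. The blind forecast of 1.32 Å for H1-C1 at the transition state was exactly right, which counts as a hit.

On the other side of the same hydrogen, the computed structure has an N9-H1 distance of 1.38 Å, a bond that ends with an N9-H1 distance of 1.03 Å at the product end of the path. As for this second length, the blind forecast of 1.38 Å for N9-H1 at the transition state was exactly right, which counts as a hit.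

The heavy atoms come next. The saddle point shows an N4-N2 distance of 2.13 Å and an N3-N4 distance of 1.95 Å.

How far have the bonds come? A convention is needed: charges are IAO charges and bond orders are Wiberg bond orders in the IAO basis, at B3LYP-D3(BJ)/def2-SVP. For the hydrogen transfer, H1-C1 has made 46% of its change in bond order at the transition state, and N9-H1 has made 45% of its change in bond order. For the transfer of the amino fragment, N4-N2 has made 63% of its change in bond order, and N3-N4 has made 50% of its change in bond order. Over the set, the four forming and breaking bonds have made 51% of their change in bond order on average. On the position of the saddle point, the blind forecast that the transition state would be central holds: the saddle point is central.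

What does it cost to get there? Another convention applies: energies are given in electronic energy at ωB97M-V/def2-TZVP//B3LYP-D3(BJ)/def2-SVP in the gas phase, unless something else is named, and a barrier is counted from the separated molecules. The energy at the geometry level can be split between the two molecules: the 64.4 kcal/mol of electronic energy to distort partner A, the 4.1 kcal/mol of electronic energy to distort partner B and the electronic interaction energy of -5.5 kcal/mol between them add up to the barrier of 63.0 kcal/mol in electronic energy above the separated molecules at B3LYP-D3(BJ)/def2-SVP in the gas phase.

The remaining question is the height at the reference level. In the calculation the climb appears as a barrier in electronic energy above the separated molecules at ωB97M-V/def2-TZVP//B3LYP-D3(BJ)/def2-SVP in the gas phase that comes to 81.6 kcal/mol. The blind forecast of 30.0 kcal/mol for the barrier in electronic energy above the separated molecules at ωB97M-V/def2-TZVP//B3LYP-D3(BJ)/def2-SVP in the gas phase was 51.6 kcal/mol too low.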